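`C[N@+:5](c1c(F)c(F)c(F)c(F)c1F)([CH2:4][C:7]#[CH:1])[O-:6]`

C1-O6 has to be made and C4-N5 has to be broken in `C[N@+:5](c1c(F)c(F)c(F)c(F)c1F)([CH2:4][C:7]#[CH:1])[O-:6]>>C[N:5](c1c(F)c(F)c(F)c(F)c1F)[O:6][CH:1]=[C:7]=[CH2:4]`.

The step drawn here, read from left to right, is a [2,3] shift of propargylamine N-oxides to O-allenyl hydroxylamines.

What is the starting molecule? It is a tertiary amine oxide, neutral overall, with a formal positive charge on N5 and a formal negative charge on O6. N5 carries four different substituents: a methyl group, a pentafluorophenyl ring, O6 and the methylene carbon C4. As drawn, it is a stereocentre.

What makes up the carbon chain on N5? C4 bears two hydrogens and is joined to C7. C7 bears no hydrogen and is joined by a triple bond to C1, the terminal alkyne carbon, which bears one hydrogen.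

Which atoms do the two drawn changes connect and separate? The new bond joins O6 to the terminal alkyne carbon, at the far end of the chain from N5. The bond that is lost is the one holding the methylene carbon on the cationic nitrogen.

What happens within the chain? C7-C4 rises to a double bond. C1-C7, a triple bond in the reactant, is drawn as a double bond in the product.

What is new in the product? It is a hydroxylamine with an allene on oxygen: C7 stands at the centre of the allene, C4 is its terminal methylene, and C1 bears one hydrogen and O6. N5 and O6 carry no formal charge, and N5 has three substituents.

Measured from the reactant at its lowest located minimum, the two barriers share one level, B3LYP-D3(BJ)/def2-SVP in the gas phase, which also gave geometries and harmonic frequencies; in this class one molecule passes through the saddle point. A barrier with zero-point energy is the electronic barrier plus the change in the energy that vibrations retain at absolute zero. In electronic energy the barrier is 11.6 kcal/mol, with zero-point energy 9.9 kcal/mol: this step's correction comes to -1.7 kcal/mol. Four in five corrections among 36 counted steps of this class fall between -1.8 kcal/mol and -1.6 kcal/mol; the median is -1.7 kcal/mol; the step told here lies inside that range. For a further step of the class: its electronic barrier less 1.7 kcal/mol, margin 0.1 kcal/mol: enough in at least four of five counted steps. On this step the rule predicts 9.9 kcal/mol, the calculation finds 9.9 kcal/mol, 0.0 kcal/mol away, inside the margin. B3LYP-D3(BJ)/def2-SVP puts this step's electronic barrier too low: on the same geometries ωB97M-V/def2-TZVP gives 20.9 kcal/mol.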